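`c1coc([CH2:10]/[CH:9]=[CH:2]\[CH:8]=[CH:3]/[CH:5]=[CH2:7])c1>>c1coc(/[CH:10]=[CH:9]/[CH:2]=[CH:8]\[CH:3]=[CH:5]/[CH3:7])c1`

`NC(=O)[CH2:10]/[CH:9]=[CH:2]\[CH:8]=[CH:3]/[CH:5]=[CH2:7]>>NC(=O)/[CH:10]=[CH:9]/[CH:2]=[CH:8]\[CH:3]=[CH:5]/[CH3:7]`

Taken from left to right as drawn, the one reaction is a [1,7]-sigmatropic hydrogen shift and so is the other.

The same open chain of seven carbons stands on the left-hand side of the 2-furyl member and of the carbamoyl member, in the atom sequence C10, C9, C2, C8, C3, C5, C7. In both, C10 is a saturated carbon bearing H10, a second hydrogen and the varied group; the double bonds of the chain are C9-C2, C8-C3 and C5-C7, and C7 is a methylene end. On the right-hand side of both, the H10-C7 bond is new, so C7 is a methyl end, and the H10-C10 bond is gone. C10-C9 rises to a double bond, as do C2-C8 and C3-C5. C9-C2 drops to a single bond, as do C8-C3 and C5-C7.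

The one group that is changed is the group on C10. In the 2-furyl member it is a furan ring, joined through the ring carbon beside the ring oxygen. In the carbamoyl member it is a carbamoyl group, joined through its carbonyl carbon. On the left-hand side this group sits on an atom whose bonds change, the carbon that holds H10. On the right-hand side it sits on that atom again, now one end of the double bond C10-C9.

Either member's reaction energy is a difference between the reactant and the product, each at its lowest located minimum: right-hand side less left-hand side; two reaction energies within 1.0 kcal/mol of each other are too close to call; otherwise the more negative one is named as the lower; the same structures, optimised at B3LYP-D3(BJ)/def2-SVP, are used for both kinds of energy, and the harmonic frequencies come from that level; only the kind of energy changes; level and medium stay B3LYP-D3(BJ)/def2-SVP and the gas phase; free energy is meant at 298.15 K, with each molecule as an ideal gas at 1 atm.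

The reaction energies in electronic energy are -10.3 kcal/mol (the 2-furyl member) and -5.1 kcal/mol (the carbamoyl member); the 2-furyl member's reaction energy is the lower of the two, by 5.2 kcal/mol.

In free energy the reaction energy of the 2-furyl member is -9.5 kcal/mol and that of the carbamoyl member -5.3 kcal/mol: the 2-furyl member is lower in reaction energy by 4.2 kcal/mol.

The difference, the carbamoyl member's reaction energy less the 2-furyl member's, is what a formal exchange would cost or give: the carbamoyl member's reaction forwards together with the 2-furyl member's backwards.

From electronic energy to free energy, +0.8 kcal/mol is the shift of the 2-furyl member's reaction energy and -0.2 kcal/mol that of the carbamoyl member's: the difference goes from +5.2 kcal/mol to +4.2 kcal/mol, a change of 1.0 kcal/mol.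

In this class, where 140 pairs of 63 reactions are counted, 0.5 kcal/mol is the median size of a difference's change, 0.3 kcal/mol that of a reaction energy's shift; in eight pairs out of ten the change is 0.8 kcal/mol or less; for the 90 pairs that can be ranked in electronic energy, the ranking in free energy is the same in 80, reversed in none and too close to call in 10; that count includes this pair.

For a pair of the class that was not counted, take the difference in free energy to be its value in electronic energy: within 0.8 kcal/mol of that value eight times out of ten; in 80 of the 90 ranked pairs the lower member stays the same; in this class one reaction energy alone shifts no more than a difference changes: 0.3 kcal/mol against 0.5 kcal/mol in the median; the accuracy of the harmonic treatment is not what these counts test.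

The rule, applied to this pair, misses by 1.0 kcal/mol, outside the 0.8 kcal/mol allowed; the 2-furyl member stays the lower member, in electronic energy and in free energy.

How often such an estimate holds was counted on some computed cases of the class; for further cases it may hold less often.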